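The reaction as drawn is `c1c(cccc1)CNc1nc(N2CCC(CC2)[CH:5](C)C)ncc1.C1(=O)[N:3]([O:4])C(=O)c2ccccc12>>C(Nc1nc(N2CCC(CC2)[C:5](C)C)ncc1)c1ccccc1.[N:3]1([OH:4])C(=O)c2ccccc2C1=O`. As drawn, the step is a hydrogen atom transfer to the phthalimide N-oxyl radical. The substrate is a piperidine whose ring nitrogen bears a pyrimidine ring, and that pyrimidine also carries a benzylamino group. The ring carbon opposite the piperidine nitrogen bears an isopropyl group, whose central carbon is C5. This carbon holds H5, two methyl groups and the ring carbon. In the phthalimide oxyl, the radical oxygen O4 sits on the imide nitrogen N3, which lies between two carbonyl groups. In the products, the former H5 is bonded to O4 and C5 is a carbon radical. The C5-H5 bond breaks and the H5-O4 bond forms.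

The forecaster was given the drawings, the bonds that change, the method and what was asked, but no number. The forecaster reasoned that the hydroxyl bond in the hydroxy imide would be rather weak for such a bond because the oxyl radical would be stabilised by delocalisation onto nitrogen. The forecaster judged the tertiary carbon-hydrogen bond to be the stronger of the two, so it expected a moderately uphill step. The forecaster assumed that C5 would lack any neighbouring pi system to stabilise the radical. A small free energy penalty for tightening the two partners should arise, and the loss of stretching zero-point energy should offset part of it. The forecaster reasoned that the barrier would combine an intrinsic part for an oxygen radical taking hydrogen from carbon with a share of the uphill energy. The forecaster concluded that an uphill step should have a somewhat late transition state. The C5-H5 bond should be stretched well beyond its normal length there. The H5-O4 bond should be nearly formed. That bond should remain clearly longer than a finished hydroxyl bond.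

The zero is the two partners' complex, in gas-phase free energy (low modes treated after Grimme, 1 atm and 298 K). The energies and structures rest on a neural network potential, OrbMol v2. The potential imitates ωB97M-V with def2-TZVPD. Electronic energies were corrected by a small network trained on related steps at the potential's target DFT level. For the reaction as a whole, the calculation yields a 10.1 kcal/mol reaction energy, from start to end of the path, where the products lie together as one complex. The transfer of H5 requires a 17.0 kcal/mol barrier, and the blind forecast of 16.0 kcal/mol for the barrier turned out 1.0 kcal/mol too low. The bond beside the reacting oxygen gives N3-O4 of length 1.25 Å at the reactant end of the path, an N3-O4 distance of 1.33 Å at the saddle and an N3-O4 distance of 1.36 Å at the product end of the path. The breaking bond shows C5-H5 of length 1.10 Å at the path's reactant end. The same bond has a C5-H5 length of 1.30 Å at the saddle, and the guess of 1.33 Å for C5-H5 proved 0.03 Å too long. The forming bond shows H5-O4 at 0.99 Å at the product end. That bond has H5-O4 at 1.25 Å at the transition state, and the guess of 1.20 Å for H5-O4 came out 0.05 Å too short. The start is one located arrangement of the partners, in one conformer, which need not be the lowest. Thermal terms come from the uncorrected potential.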